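`CC(=O)[CH:8]=[N+:2]=[N-:4].C[CH:6]=[S:1]`

The ring in which the bonds change holds five atoms, C8, N2, N4, C6 and S1, and the reaction that closes it is `CC(=O)[CH:8]=[N+:2]=[N-:4].C[CH:6]=[S:1]>>CC(=O)[C@H:8]1[N:2]=[N:4][C@H:6](C)[S:1]1`. As drawn, from left to right, this step is a 1,3-dipolar cycloaddition of a diazo compound to a thiocarbonyl group. In the diazo compound `CC(=O)[CH:8]=[N+:2]=[N-:4]`, C8 carries an acetyl group and one hydrogen and is double-bonded to N2; N2 bears the formal positive charge and N4, at the end of the chain, the formal negative charge. In the thiocarbonyl compound `C[CH:6]=[S:1]`, C6 carries a methyl group and one hydrogen and is double-bonded to S1. Two bonds form: C8-S1 and N4-C6. C8-N2 drops to a single bond, and so does S1-C6. In the product `CC(=O)[C@H:8]1[N:2]=[N:4][C@H:6](C)[S:1]1`, S1 links C8 and C6, N2 and N4 are joined by a double bond, and the acetyl and methyl groups stand outside the ring on C8 and C6. At the transition state, the non-reacting carbonyl group on C8 is s-cis, with its oxygen on the same side of its bond to C8 as the double bond C8-N2. The drawing leaves open how high the barrier stands, where the transition state lies on the path and how the two new bonds share the work.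

Two conventions apply to the path. What follows is electronic energy at B3LYP-D3(BJ)/def2-SVP in the gas phase wherever nothing else is named, with each barrier counted from the complex of the two partners. Throughout, by bond order is meant the Wiberg bond order in the IAO basis, by charge the IAO charge. The pairs to look at are C8 with S1 and N4 with C6. For these two pairs, 25% into the stretch of the path in which the bonds change, the electronic energy at B3LYP-D3(BJ)/def2-SVP in the gas phase stands at 8.6 kcal/mol above the complex of the two partners; C8-S1 is 2.70 Å long (bond order 0.11), N4-C6 is 2.46 Å long (0.13). Where does the transition state lie? The transition state comes at 51% of the stretch of the path in which the bonds change. The calculation gives a barrier of 13.0 kcal/mol in electronic energy above the complex of the two partners at B3LYP-D3(BJ)/def2-SVP in the gas phase. Beside it stands a barrier of 14.2 kcal/mol in electronic energy above the complex of the two partners at ωB97M-V/def2-TZVP//B3LYP-D3(BJ)/def2-SVP in the gas phase. How far have the bond changes come at that saddle point? Judged by how far the bond changes have come at the transition state, 37% on average (under 40% early, over 60% late), the transition state is early; the per cent of the stretch says where it lies on the way, which is another measure. Do C8-S1 and N4-C6 change together or one after the other? Along the path N4-C6 and C8-S1 change together. Which of the two new bonds has come further at the transition state? At the transition state, N4-C6 and C8-S1 are about equally far along. At what point of the stretch does each of them reach half of its change? C8-S1 reaches half of its change at 61% of the stretch of the path in which the bonds change, and N4-C6 reaches half of its change at 59% of that stretch. Along the path the bonds change in one stage.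

The same two pairs, C8 with S1 and N4 with C6, are the ones to read again. 76% into the stretch of the path in which the bonds change, the electronic energy at B3LYP-D3(BJ)/def2-SVP in the gas phase stands at 4.5 kcal/mol above the complex of the two partners; C8-S1 is 2.21 Å long (bond order 0.67), N4-C6 is 1.79 Å long (0.73). The point at 76% of that stretch is not the path's end: its energy stands 19.1 kcal/mol above the minimum at the product end of the path. The step as a whole has a reaction energy of -14.6 kcal/mol in electronic energy between the minima at the two ends of the path at B3LYP-D3(BJ)/def2-SVP in the gas phase. On the same geometries the more reliable ωB97M-V/def2-TZVP gives this step a reaction energy of -22.6 kcal/mol.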